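`Cc1cc(-c2ncco2)c[c:9]([N:8]=[N+:6]=[N-:1])[n:2]1`

On this pyridine ring, C9 carries the azide group through N8, and the ring nitrogen N2 stands directly beside C9. The other carbon beside N2 bears a methyl group, and an oxazole ring sits on the ring carbon opposite N2. The azide chain runs N8, N6, N1, so joining its end N1 to N2 makes a new ring. The step as drawn is `Cc1cc(-c2ncco2)c[c:9]([N:8]=[N+:6]=[N-:1])[n:2]1>>Cc1cc(-c2ncco2)c[c:9]2[n:8][n:6][n:1][n:2]12`.

The step drawn here, read from left to right, is an azide-tetrazole ring closure.

One bond forms, N2-N1, and a five-membered ring of C9, N8, N6, N1 and N2 closes onto the pyridine ring. The methyl group and the oxazole ring stay where they are in the drawing.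

The azide, the fused product and the saddle point between them were optimised at B3LYP-D3(BJ)/def2-SVP in gas phase. Every other level named below is a single-point energy on those same structures. What does this closure cost, and how far does that figure move when the level is swapped? And how do azide and product stand against each other from one level to the next?

Unless something else is named, barriers are counted from the reactant at its lowest located minimum and given in electronic energy, in the gas phase, at B3LYP-D3(BJ)/def2-SVP.

First comes the level that shares the basis set of the geometry: with B3LYP-D3(BJ)/def2-SVP as the reference, B3LYP/def2-SVP//B3LYP-D3(BJ)/def2-SVP moves the barrier, counted from the reactant at its lowest located minimum, by no more than 0.9 kcal/mol, in electronic energy in the gas phase: the two values count as about the same. A change of both functional and basis set comes next: with B3LYP-D3(BJ)/def2-SVP as the reference, M06-2X/6-311+G(d,p)//B3LYP-D3(BJ)/def2-SVP gives a barrier, counted from the reactant at its lowest located minimum, that is 2.3 kcal/mol higher, in electronic energy in the gas phase. Then the basis set stays and the functional changes: with B3LYP-D3(BJ)/def2-SVP as the reference, ωB97X-D/6-311+G(d,p)//B3LYP-D3(BJ)/def2-SVP moves the barrier, counted from the reactant at its lowest located minimum, by no more than 0.7 kcal/mol, in electronic energy in the gas phase: the two values count as about the same. Finally, the functional stays and the basis set changes: with B3LYP-D3(BJ)/def2-SVP as the reference, ωB97X-D/def2-TZVP//B3LYP-D3(BJ)/def2-SVP gives a barrier, counted from the reactant at its lowest located minimum, that is 1.5 kcal/mol higher, in electronic energy in the gas phase.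

Now the barriers themselves, taken in that order. Keeping the structures of the saddle point and of the minima on both sides as B3LYP-D3(BJ)/def2-SVP gave them, the barrier in electronic energy above the reactant at its lowest located minimum in the gas phase is 19.6 kcal/mol at B3LYP-D3(BJ)/def2-SVP, 20.5 kcal/mol at B3LYP/def2-SVP, 21.9 kcal/mol at M06-2X/6-311+G(d,p), 20.3 kcal/mol at ωB97X-D/6-311+G(d,p) and 21.1 kcal/mol at ωB97X-D/def2-TZVP.

Next, the product against the azide. The calculation arrives at a reaction energy that comes to -1.3 kcal/mol between the reactant and the product, each at its lowest located minimum, in electronic energy at B3LYP-D3(BJ)/def2-SVP in the gas phase. In the same order there come a reaction energy that comes to -0.2 kcal/mol between the reactant and the product, each at its lowest located minimum, in electronic energy at B3LYP/def2-SVP//B3LYP-D3(BJ)/def2-SVP in the gas phase and a reaction energy that comes to -4.8 kcal/mol between the reactant and the product, each at its lowest located minimum, in electronic energy at M06-2X/6-311+G(d,p)//B3LYP-D3(BJ)/def2-SVP in the gas phase. The remaining pair is a reaction energy that comes to -5.3 kcal/mol between the reactant and the product, each at its lowest located minimum, in electronic energy at ωB97X-D/6-311+G(d,p)//B3LYP-D3(BJ)/def2-SVP in the gas phase and a reaction energy that comes to -5.0 kcal/mol between the reactant and the product, each at its lowest located minimum, in electronic energy at ωB97X-D/def2-TZVP//B3LYP-D3(BJ)/def2-SVP in the gas phase.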